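`CC1(C)O[C@H]2CC[C:6](=[O:5])[C@@H]1O2.[FeH2:1]<-1<-2(<-[NH:3](CC[P]2(c2ccccc2)c2ccccc2)CC[P:4]1(c1ccccc1)c1ccccc1)<-[C-]#[O+]`

H1a and H1b sit directly on Fe1, and N3 of the chelating amine carries H3, in the step drawn here, whose partner is a bridged bicyclic ketone with C6 bonded to O5: `CC1(C)O[C@H]2CC[C:6](=[O:5])[C@@H]1O2.[FeH2:1]<-1<-2(<-[NH:3](CC[P]2(c2ccccc2)c2ccccc2)CC[P:4]1(c1ccccc1)c1ccccc1)<-[C-]#[O+]>>CC1(C)O[C@H]2CC[C@@H:6]([O-:5])[C@@H]1O2.[FeH+:1]<-1<-2(<-[P](c3ccccc3)(CC[NH:3]1CC[P:4]2(c1ccccc1)c1ccccc1)c1ccccc1)<-[C-]#[O+]`. At the start Fe1 carries carbon monoxide and an amine pincer with two diphenylphosphino arms. Ethylene links join N3 to P4 and to the other phosphorus. OrbMol v2 (a neural network potential) supplied both geometries and energies. Arrows in the drawing mark ligands that give both electrons of the bond. The two drawn molecules make up one complex at the start. In the ketone partner, an oxygen bridge joins the ring-junction carbons, a further bridge holds a carbon with a pair of methyl groups, and C6 sits beside a ring-junction carbon. In the end drawing, O5 bears the negative charge, Fe1 bears the positive charge, and H1b remains on the metal. The drawing shows a hydride transfer from iron to a carbonyl carbon, which gives an ion pair. As drawn, C6-H1a forms, and Fe1-H1a breaks.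

The drawing leaves questions open. Does H1a part entirely from the metal? What becomes of H3, and what holds the partners together at the end? Which spin state do the computed points carry? How far has H1a travelled at the transition state?

All three points were computed with paired spins, as a singlet. No bond lengths are given for the start and the end, as too few were checked. C6-H1a is 1.57 Å at the saddle, and at the transition state Fe1-H1a comes to 1.66 Å. H1a sits between C6 and Fe1 at that point. At the saddle point O5···H3 stands at 1.74 Å, and N3-H3 is 1.04 Å at the saddle point. The carbonyl and the metal framework complete the picture. O5-C6 is 1.26 Å in the transition state, and Fe1-H1b is 1.52 Å in the transition structure. Fe1-N3 is 2.06 Å at the saddle, and Fe1-P4 is 2.20 Å at the transition state. At the end H1a still bridges to Fe1, although the drawing gives no bond. H3 stays on N3, and at the end it holds O5 in an ion pair, and its own move was not followed.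

OrbMol v2 aims to copy ωB97M-V/def2-TZVPD, and a small network trained at that level on like steps corrected its electronic energies. Electronic energies hold no zero-point energy, and a hydrogen moves in this step. Gas-phase electronic energy is meant, measured from the starting minimum. Going forward, the step crosses a barrier of 11.0 kcal/mol. The start is one located arrangement of the partners, in one conformer, which need not be the lowest. The step ends 9.8 kcal/mol above its start. The second minimum sits behind a barrier that comes to 1.2 kcal/mol for the way back. In one direction, forward or back, the barrier is near the method's error.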